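`[H]/N=[CH:3]\[O:4][CH:5](N)[C:2](C)(C)C`

Look at what sits on the reacting atoms. C5 carries an amino group, a hydrogen and the tert-butyl group, and C2 is the central carbon of that tert-butyl group. O4 links C5 to C3, and C3 carries one hydrogen and a double bond to the imine nitrogen. The reaction as drawn is `[H]/N=[CH:3]\[O:4][CH:5](N)[C:2](C)(C)C>>[H]/N=[CH:3]/[C:2](C)(C)C.N[CH:5]=[O:4]`. On the product side the tert-butyl group sits on C3, in an aldimine, and C5 and O4 leave as formamide with the amino group still on C5. The double bond to the imine nitrogen stays in place on both sides. So C2-C3 forms, C2-C5 breaks, C3-O4 breaks and C5-O4 rises to a double bond. The reacting atoms C2, C3, O4 and C5 form a ring of four atoms at the transition state.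

The forecaster reasoned that two features should lower the cost of such a shift. The amino group on C5 should push in its lone pair as C2-C5 stretched, and C2 should leave as a well-stabilised tertiary centre. The forecaster expected C2-C5 to lengthen well before C2-C3 formed. It pictured a single saddle, with C3-O4 breaking only afterwards in a second stage that would run down without a barrier. It expected a central transition state, since a carbonyl would form and the step should release energy. It guessed a figure for the barrier from the tertiary centre and the amino help.

Now the calculation: energies are given in electronic energy at B3LYP-D3(BJ)/def2-SVP in the gas phase, unless something else is named, and a barrier is counted from the minimum at the reactant end of the path. The bond orders are of Wiberg's kind, in the IAO basis. The bonds to watch on the climb are C2-C5 and C2-C3: 24% into the stretch of the path in which the bonds change, the electronic energy at B3LYP-D3(BJ)/def2-SVP in the gas phase stands at 63.4 kcal/mol above the minimum at the reactant end of the path; C2-C3 is 2.55 Å long (bond order 0.04), C2-C5 is 2.15 Å long (0.67), C3-O4 is 1.39 Å long (0.94).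

Where does the transition state lie? The transition state comes at 57% of the stretch of the path in which the bonds change. The blind forecast that the transition state would be central holds: the three forming and breaking bonds have made 49% of their change in bond order at the transition state, on average: by that measure (under 40% early, over 60% late) it is central; where it lies on the way, in per cent of the stretch, is another measure.

For the height of that saddle, the calculation gives a barrier in electronic energy above the minimum at the reactant end of the path at ωB97M-V/def2-TZVP//B3LYP-D3(BJ)/def2-SVP in the gas phase that comes to 91.2 kcal/mol. Alongside it stands a barrier in electronic energy above the minimum at the reactant end of the path at B3LYP-D3(BJ)/def2-SVP in the gas phase that comes to 85.9 kcal/mol. The blind forecast of 42.0 kcal/mol for the barrier in electronic energy above the minimum at the reactant end of the path at B3LYP-D3(BJ)/def2-SVP in the gas phase lies 43.9 kcal/mol under the calculated value.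

Do C2-C5 and C3-O4 change together or one after the other? Along the path C3-O4 lags behind C2-C5. C2-C5 reaches half of its change at 42% of the stretch of the path in which the bonds change, and C3-O4 reaches half of its change at 69% of that stretch. For C2-C5 and C2-C3, the blind forecast that C2-C5 would change before C2-C3 along the path has the numbers leaning in its favour: they put C2-C5 ahead on the climb, though not by enough on every measure for a firm call. The forecast that the path would run in two stages does not hold: the path runs in one stage.

Back on the path, the bonds to look at are C2-C3 and C3-O4: 100% into the stretch of the path in which the bonds change, the electronic energy at B3LYP-D3(BJ)/def2-SVP in the gas phase stands at 24.6 kcal/mol above the minimum at the reactant end of the path; C2-C3 is 1.63 Å long (bond order 0.93), C2-C5 is 2.77 Å long (0.00), C3-O4 is 2.09 Å long (0.10). At 100% of that stretch the path is not yet at its end: the energy there lies 39.5 kcal/mol above the minimum at the product end of the path. The calculation gives a reaction energy in electronic energy between the minima at the two ends of the path at B3LYP-D3(BJ)/def2-SVP in the gas phase that comes to -14.9 kcal/mol.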